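Here is today's reaction, as drawn: `[BH3-:3][NH3+:7].C[C:8](C)=[N:1]c1cccc(C#N)c1>>[BH2:3][NH2:7].C[CH:8](C)[NH:1]c1cccc(C#N)c1`. As drawn, from left to right, this step is a transfer of two hydrogens from an amine borane to an imine. Which bonds have to be made and broken? You need two new bonds, H7-N1 and H3-C8, and you must break two existing ones, H7-N7 and B3-H3. Where do those two hydrogens start? Look at the amine borane on the left. B3 carries three hydrogens, H3 among them, and a formal negative charge. N7, bonded to B3, carries three hydrogens, H7 among them, and a formal positive charge. You can see that H3 and H7 start on neighbouring atoms. Now turn to the imine. What do you find at its reacting atoms? C8 carries two methyl groups and is double-bonded to N1. N1 carries a six-carbon ring, and that ring bears a cyano group meta to N1. What is new on the right? C8-N1 drops to a single bond. C8 now bears the former H3 beside its two methyl groups, and N1 bears the former H7 beside its ring. In the other product, B3 and N7 each bear two hydrogens, and neither atom has a formal charge. In the steps of this class two molecules meet at the saddle point; either barrier is a height above the separated molecules; energies, harmonic frequencies and geometries are from B3LYP-D3(BJ)/def2-SVP, each gas ideal, 1 atm, 298.15 K. To reach a free energy of activation the electronic barrier is corrected for zero-point energy, for thermal enthalpy and, through minus the temperature times its change, for entropy. A correction of +11.2 kcal/mol leads from this step's barrier of 5.6 kcal/mol in electronic energy to 16.8 kcal/mol in free energy. Taken alone the entropy term amounts to +13.3 kcal/mol; joining two freely moving molecules into one unit at the saddle point trades translation and rotation for vibration. Four in five of 122 counted steps of the class show a correction from +9.2 kcal/mol to +11.7 kcal/mol, median +10.4 kcal/mol; this step's correction lies inside that range. Add 10.4 kcal/mol to a further step's electronic barrier to estimate its barrier in free energy; of the class's counted steps at least four in five lay within the margin, 1.3 kcal/mol. On this step the rule predicts 16.0 kcal/mol, the calculation finds 16.8 kcal/mol, 0.8 kcal/mol away, inside the margin. B3LYP-D3(BJ)/def2-SVP puts this step's electronic barrier too low: on the same geometries ωB97M-V/def2-TZVP gives 12.7 kcal/mol.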